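As drawn, the reaction `N#CC/[CH:3]=[S+:6]/[O-:5].C[C:1]#[C:7]c1ccoc1>>C[C:1]1=[C:7](c2ccoc2)[O:5][S:6][C@H:3]1CC#N` places a methylene carrying a cyano group on the reacting carbon C3 of the sulfine, and a methyl group and a furan ring on the two reacting carbons of the alkyne. As drawn, from left to right, this step is a 1,3-dipolar cycloaddition of a sulfine (a thiocarbonyl oxide) to an alkyne. In the sulfine, C3 bears one hydrogen and that methylene and is double-bonded to S6. S6 carries a formal positive charge and is singly bonded to O5, which carries a formal negative charge. In the alkyne, C1 and C7 are joined by a triple bond. C1 bears the methyl group, and C7 bears the furan ring, attached through a ring carbon that is not bonded to the ring oxygen. Neither alkyne carbon carries a hydrogen. Two bonds form between the molecules: C3-C1 forms at the carbon end of the sulfine, and O5-C7 forms at its oxygen end. C3-S6 drops to a single bond. C1-C7, a triple bond in the alkyne, is a double bond in the product. S6-O5 is drawn as a single bond on both sides of the arrow. No bond of the cyano group, the methyl group or the furan ring changes. The drawings settle which atoms end up joined; they leave open the sequence in which the two new bonds form. New in the product is a ring closed through C3, C1, C7, O5 and S6, with the formal charges gone. C3 now bears hydrogen, the methylene, S6 and C1, and is drawn with a defined configuration; S6 has C3 and O5 as its two neighbours. Both barriers count from the separated molecules, at B3LYP-D3(BJ)/def2-SVP in the gas phase, with geometries and harmonic frequencies of that level; in this class two molecules meet at the saddle point. The energy that vibrations keep at absolute zero, the zero-point energy, differs between starting point and saddle point: that difference is added. A correction of +0.9 kcal/mol leads from 12.2 kcal/mol in electronic energy to 13.1 kcal/mol with zero-point energy. 615 reactions counted for the class: a median correction of +1.0 kcal/mol, four in five between +0.7 kcal/mol and +1.3 kcal/mol. A margin of 0.3 kcal/mol around the electronic barrier plus 1.0 kcal/mol took in at least four in five of these reactions: keep it for a further reaction. Here: 12.2 kcal/mol plus 1.0 kcal/mol makes 13.2 kcal/mol, against 13.1 kcal/mol computed: 0.1 kcal/mol apart, inside the margin. Oxidised sulfur needs a larger basis than def2-SVP. On the same geometries the more reliable ωB97M-V/def2-TZVP gives this step an electronic barrier of 22.4 kcal/mol.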